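`CO[C:8](=O)[C@@:5]1(C)[CH:3]=[CH:2][CH:6]=[C:9]1COC(C)=O`

On C5 of the reactant sit a methyl group and a methyl ester, and on its neighbour C9 sits an acetoxymethyl group: `CO[C:8](=O)[C@@:5]1(C)[CH:3]=[CH:2][CH:6]=[C:9]1COC(C)=O>>CO[C:8](=O)[C@@:9]1(COC(C)=O)[C:5](C)=[CH:3][CH:2]=[CH:6]1`. The ester is joined to the ring through its carbonyl carbon, C8. C9 has no hydrogen and is doubly bonded to C6. On the other side of C5 stands C3, which has one hydrogen and is doubly bonded to C2. C2 and C6 each have one hydrogen and are joined by a single bond. The reactant is thus a cyclopentadiene with a five-membered ring, and C5 is its saturated carbon.

Which group changes its place? In the product the ester carbon C8 stands on C9, and C5 keeps its methyl group alone. The acetoxymethyl group is still on C9, so the ester is the one group that has moved. C8-C5 breaks and C8-C9 forms.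

What becomes of the ring? It stays five-membered, and C9 is now the saturated carbon, with two substituents. C5-C3 rises to a double bond and C6-C2 rises to a double bond. C9-C6 drops to a single bond and C2-C3 drops to a single bond.

What kind of product is this? It is again a cyclopentadiene, an isomer of the reactant, with two ring double bonds on each side of the arrow. The reactant has its stereocentre at C5. In the product the stereocentre is C9, and C5 is one no longer.

How high is the barrier for this passage of C8 from C5 to C9?

Each number in a solvent rests on single points at the gas-phase geometries, in electronic energy at B3LYP-D3(BJ)/def2-SVP, and is set against the gas phase; the barrier is counted from the minimum at the reactant end of the path; up to 0.5 kcal/mol counts as about the same. For this step the calculation finds a barrier of 28.6 kcal/mol in the gas phase.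

For acetonitrile, the conductor-like model raises the barrier by 0.4 kcal/mol; SMD raises it by 0.1 kcal/mol: both count as about the same as in the gas phase. For toluene, the conductor-like model raises the barrier by 0.2 kcal/mol; SMD lowers it by 0.1 kcal/mol: both count as about the same as in the gas phase. Acetonitrile and toluene leave the barrier about where the other does, 0.2 kcal/mol apart, both in the conductor-like model.

By charge is meant the IAO charge. The labelled atoms are the ring carbons C5, C3, C2, C6 and C9 and the ester carbon C8; at them C8-C5 breaks, C8-C9 forms, C5-C3 and C6-C2 each rise to a double bond, and C9-C6 and C2-C3 each drop to a single bond. At the transition state the labelled atoms bear about as much charge, signs aside, as at the reactant end of the path. Of every 100 steps computed alike whose labelled atoms bear about as much charge, signs aside, at the transition state, acetonitrile in the conductor-like model lowers the barrier in 46, leaves it about the same in 36 and raises it in 18: this step is one of the 36 with about the same barrier; in SMD acetonitrile leaves this step's barrier about the same.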